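In `FC(F)[C:8](CCC/[CH:9]=[CH:1]/[CH:3]=[CH2:6])=[CH2:5]>>FC(F)[C@@:8]12CCC[C@@H:9]1[CH:1]=[CH:3][CH2:6][CH2:5]2`, C8 carries a difluoromethyl group and one end of a three-carbon tether, and its double-bond partner C5 is a methylene end. C9 carries the other end of the tether and opens the conjugated chain C9, C1, C3 and C6, which ends in the methylene carbon C6. The bonds C6-C5 and C9-C8 form. C3-C1 rises to a double bond. C6-C3 drops to a single bond, C1-C9 drops to a single bond, and C5-C8 drops to a single bond. The product `FC(F)[C@:8]12[CH2:5][CH2:6][CH:3]=[CH:1][C@H:9]1CCC2` holds a five-membered ring fused to a six-membered ring. As drawn, from left to right, this step is an intramolecular Diels-Alder reaction. The saddle point has a cis ring fusion at C9-C8.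

The forecaster reasoned that the difluoromethyl group on C8 would lower the pi energy of the alkene a little through inductive withdrawal. It reasoned that this group would be no strong conjugating acceptor, and it expected the entropic advantage of the tether to supply most of the activation. The forecaster judged that the short tether would cost some eclipsing in the developing five-membered ring. It expected the difluoromethyl group to be pushed toward the forming ring junction. The forecaster expected the barrier of a lightly activated step with a short tether. The forecaster reasoned that two pi bonds becoming two sigma bonds would be strongly downhill. It expected part of that to be given back in the cis-fused bicycle and at the new quaternary center. The step should thus be clearly exothermic.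

For the numbers ahead, unless something else is named, barriers are counted from the reactant at its lowest located minimum and given in electronic energy, in the gas phase, at ωB97M-V/def2-TZVP//B3LYP-D3(BJ)/def2-SVP. The calculation gives a barrier of 27.4 kcal/mol above the reactant at its lowest located minimum, in electronic energy at ωB97M-V/def2-TZVP//B3LYP-D3(BJ)/def2-SVP in the gas phase. The blind forecast of 26.5 kcal/mol for the barrier in electronic energy above the reactant at its lowest located minimum at ωB97M-V/def2-TZVP//B3LYP-D3(BJ)/def2-SVP in the gas phase was 0.9 kcal/mol too low, which counts as a hit. Another zero lies at the end of the path itself, and from there the step has a barrier of 23.2 kcal/mol above the minimum at the reactant end of the path, in electronic energy at ωB97M-V/def2-TZVP//B3LYP-D3(BJ)/def2-SVP in the gas phase.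

The same structures can also be scored anew: on the geometries optimised at B3LYP-D3(BJ)/def2-SVP, the saddle point's and those of the minima on both sides, the barrier in electronic energy above the reactant at its lowest located minimum in the gas phase comes to 22.4 kcal/mol at B3LYP-D3(BJ)/def2-SVP, 20.4 kcal/mol at PBE0-D3(BJ)/def2-SVP, 22.4 kcal/mol at PBE0-D3(BJ)/def2-TZVP, 28.0 kcal/mol at ωB97X-D/6-311+G(d,p) and 27.4 kcal/mol at ωB97M-V/def2-TZVP. Going from B3LYP-D3(BJ)/def2-SVP to PBE0-D3(BJ)/def2-SVP//B3LYP-D3(BJ)/def2-SVP, in electronic energy in the gas phase, lowers the barrier, counted from the reactant at its lowest located minimum, by 2.0 kcal/mol. In a second comparison, going from B3LYP-D3(BJ)/def2-SVP to PBE0-D3(BJ)/def2-TZVP//B3LYP-D3(BJ)/def2-SVP, in electronic energy in the gas phase, moves the barrier, counted from the reactant at its lowest located minimum, by 0.0 kcal/mol: the two values count as about the same. In a third, going from B3LYP-D3(BJ)/def2-SVP to ωB97X-D/6-311+G(d,p)//B3LYP-D3(BJ)/def2-SVP, in electronic energy in the gas phase, raises the barrier, counted from the reactant at its lowest located minimum, by 5.6 kcal/mol.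

The step leads on to the fused product. The step has a reaction energy of -39.6 kcal/mol between the reactant and the product, each at its lowest located minimum, in electronic energy at ωB97M-V/def2-TZVP//B3LYP-D3(BJ)/def2-SVP in the gas phase. The blind forecast of -36.0 kcal/mol for the reaction energy in electronic energy between the reactant and the product, each at its lowest located minimum at ωB97M-V/def2-TZVP//B3LYP-D3(BJ)/def2-SVP in the gas phase was 3.6 kcal/mol too high. The path shows a reaction energy of -42.8 kcal/mol between the minima at the two ends of the path, in electronic energy at ωB97M-V/def2-TZVP//B3LYP-D3(BJ)/def2-SVP in the gas phase. The calculation also gives a reaction energy of -39.5 kcal/mol between the minima at the two ends of the path, in electronic energy at B3LYP-D3(BJ)/def2-SVP in the gas phase.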